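`CC(=O)[C:9]#[N+:6][O-:3].C[CH:4]=[S:1]`

Reading the drawing, I see an acetyl group on C9 of the nitrile oxide, and a methyl group and a hydrogen on C4 of the thiocarbonyl partner: `CC(=O)[C:9]#[N+:6][O-:3].C[CH:4]=[S:1]>>CC(=O)[C:9]1=[N:6][O:3][C@@H:4](C)[S:1]1`.

As drawn, from left to right, this step is a 1,3-dipolar cycloaddition of a nitrile oxide to a thiocarbonyl group.

In the nitrile oxide `CC(=O)[C:9]#[N+:6][O-:3]`, C9 is triple-bonded to N6, which carries a formal plus charge, and O3 on N6 carries a formal minus charge. In `C[CH:4]=[S:1]`, C4 is double-bonded to S1. The product `CC(=O)[C:9]1=[N:6][O:3][C@@H:4](C)[S:1]1` is a five-membered ring with no formal charges. Two bonds form: C9-S1 joins the carbon of the nitrile oxide to sulfur, and O3-C4 joins its oxygen to the carbon of the thiocarbonyl partner. S1-C4 drops to a single bond. C9-N6 is a double bond in the ring. C4 is drawn as a stereocentre in the product.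

The comparison is of electronic energies in the gas phase; reaction energies are differences between the separate, relaxed molecules of the two sides; both levels are run on one set of geometries, from B3LYP-D3(BJ)/def2-SVP. For this step the calculation gives a reaction energy of -44.5 kcal/mol at B3LYP-D3(BJ)/def2-SVP and of -52.3 kcal/mol at ωB97M-V/def2-TZVP; that is a shift of -7.8 kcal/mol. In this class, with 71 steps counted, the shift has its median at -7.5 kcal/mol; -9.4 kcal/mol to -6.5 kcal/mol holds eight of ten; this step is among those counted and lies inside that span. For a further step of this class, the reaction energy at ωB97M-V/def2-TZVP is estimated as the one at B3LYP-D3(BJ)/def2-SVP less 7.5 kcal/mol, with a margin of 1.9 kcal/mol, as far as that span reaches from the median; the margin is on the shift between the two levels alone, not on how accurate either level is. This step by the rule: -44.5 kcal/mol less 7.5 kcal/mol comes to -52.0 kcal/mol; at ωB97M-V/def2-TZVP the calculation gives -52.3 kcal/mol; 0.3 kcal/mol apart, inside the margin.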